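`COC(=O)[CH:6]=[N+:5]=[N-:9].C1CC[C:7](=[S:3])C1`

C6 of the diazo compound `COC(=O)[CH:6]=[N+:5]=[N-:9]` carries one hydrogen and a methyl ester group, whose carbonyl carbon is bonded directly to it, and a double bond joins it to N5. N5 bears a formal positive charge and is doubly bonded in turn to the terminal nitrogen N9, which bears a formal negative charge. In the thioketone `[S:3]=[C:7]1CCCC1`, C7 is a member of a five-membered carbocycle, stands between two methylene groups and carries S3 through a double bond; S3 has no other substituent. The labelled reaction is `COC(=O)[CH:6]=[N+:5]=[N-:9].C1CC[C:7](=[S:3])C1>>COC(=O)[C@H:6]1[N:5]=[N:9][C:7]2(CCCC2)[S:3]1`. The step drawn here, read from left to right, is a 1,3-dipolar cycloaddition of a diazo compound to a thiocarbonyl group. The chain C6, N5, N9 has C6 and N9 as its two ends, and S3 and C7 are the two atoms of the thiocarbonyl group. Two bonds form: C6-S3 joins the diazo carbon to sulfur, and N9-C7 joins the terminal nitrogen to the thiocarbonyl carbon. C6-N5 drops to a single bond, and S3-C7 drops to a single bond. N5-N9 is drawn as a double bond on both sides of the arrow. The ester group and the methylene groups of the carbocycle keep all their bonds as drawn. New in the uncharged product `COC(=O)[C@H:6]1[N:5]=[N:9][C:7]2(CCCC2)[S:3]1` is a five-membered ring of C6, N5, N9, C7 and S3. C6 now bears hydrogen, the ester group, S3 and N5, and is drawn as a stereocentre with one configuration; C7 now bears S3, N9 and two methylene carbons, and is the spiro atom shared by the new ring and the carbocycle. Barriers from the separated molecules, in electronic energy, in the gas phase, on geometries optimised at B3LYP-D3(BJ)/def2-SVP. This step's barrier is 7.1 kcal/mol at B3LYP-D3(BJ)/def2-SVP and 11.6 kcal/mol at ωB97M-V/def2-TZVP: it moves by +4.5 kcal/mol. For that change the class's median is +4.2 kcal/mol over 34 steps computed alike; eight of ten lie between +3.2 kcal/mol and +4.8 kcal/mol; this step lies inside that span. What to allow for on a next step of this class computed alike: 1.0 kcal/mol around the barrier at B3LYP-D3(BJ)/def2-SVP with the class's median added, as in eight of ten or more of these steps. On this step itself 7.1 kcal/mol with the median added gives 11.3 kcal/mol, 0.3 kcal/mol from the 11.6 kcal/mol at ωB97M-V/def2-TZVP: within that allowance; without the median added the miss is 4.5 kcal/mol; this step is one of the 34 steps counted.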